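`CO[C:1]1=[CH:8][CH:4]=[CH:9][CH2:6][S:5](=O)(=O)[CH2:10]1>>CO[C:1](/[CH:8]=[CH:4]\[CH:9]=[CH2:6])=[CH2:10].O=[S:5]=O`

`N#C[C:1]1=[CH:8][CH:4]=[CH:9][CH2:6][S:5](=O)(=O)[CH2:10]1>>N#C[C:1](/[CH:8]=[CH:4]\[CH:9]=[CH2:6])=[CH2:10].O=[S:5]=O`

As drawn, from left to right, either reaction is a cheletropic loss of sulfur dioxide from a 2,7-dihydrothiepine 1,1-dioxide to a hexa-1,3,5-triene whose middle double bond is cis along the chain.

The single change between the two structures is the group on C1: the methoxy member carries a methoxy group there, the cyano member a cyano group, and the rest of the drawing is alike. Each starting molecule is a seven-membered ring of six carbons and one sulfur. S5 carries two oxygens and stands between two methylene carbons, C6 and C10. Going round the ring from C10, the carbons run C1, C8, C4, C9, C6, with double bonds drawn at C8-C1 and C9-C4. Two bonds break, C6-S5 and C10-S5, and no two atoms that were apart become bonded. The ring opens at S5, which leaves with its two oxygens. The double bonds of the carbon chain then shift: C1-C10, C4-C8 and C6-C9 each rise to a double bond, while C8-C1 and C9-C4 each drop to a single bond. C1 keeps its three neighbours and is next to C10, which gives up its bond to S5. The products are sulfur dioxide and an open chain of six carbons with methylene ends at C10 and C6, the changed group still on C1.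

Which barrier is the lower is said only for gaps over 1.0 kcal/mol; the geometries come from B3LYP-D3(BJ)/def2-SVP for both kinds of energy, the harmonic frequencies from the same level; the barriers are told at B3LYP-D3(BJ)/def2-SVP, in the gas phase, all of them; the zero of both barriers is the reactant at its lowest located minimum; 298.15 K and 1 atm, ideal gas, are the conditions of the free energies. The methoxy member's barrier stands at 17.4 kcal/mol and the cyano member's at 21.0 kcal/mol in electronic energy; the methoxy member's is the lower by 3.6 kcal/mol. For the methoxy member the barrier in free energy is 14.6 kcal/mol, for the cyano member it is 15.9 kcal/mol: the two lie 1.3 kcal/mol apart, and the methoxy member has the lower barrier. With the change of the kind of energy the methoxy member's barrier moves by -2.8 kcal/mol and the cyano member's by -5.1 kcal/mol; the gap, the cyano member's barrier less the methoxy member's, goes from +3.6 kcal/mol to +1.3 kcal/mol: a move of 2.3 kcal/mol. Over 128 counted pairs, made of 92 reactions of this class, the median size of a barrier's move is 4.3 kcal/mol, that of a gap's move 0.4 kcal/mol; 0.8 kcal/mol or less holds for eight of ten gaps; the order that is called in electronic energy, in 67 pairs, stands in free energy in 53, is turned round in none and is too close to call in 14; this pair is one of those counted. As for a further pair of this class, the gap in free energy is estimated as the gap in electronic energy, plus or minus 0.8 kcal/mol in eight cases of ten; a single barrier is another matter: its median move, 4.3 kcal/mol, is at least twice the gap's, 0.4 kcal/mol; these numbers are on the change of the kind of energy alone, not on how true the harmonic treatment is. For this pair the gap's move is 2.3 kcal/mol: beyond the 0.8 kcal/mol of eight in ten; the pair's order holds: the methoxy member has the lower barrier in electronic energy and in free energy.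

How often such an estimate holds was counted on some computed cases of the class; for further cases it may hold less often.

On the same geometries the more reliable ωB97M-V/def2-TZVP gives electronic barriers of 34.6 kcal/mol for the methoxy member and 36.9 kcal/mol for the cyano member. In free energy, by the same corrections as above, they become 31.8 kcal/mol for the methoxy member and 31.8 kcal/mol for the cyano member, so there the two barriers are too close to rank.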